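The forecaster thought of bending on seeing this drawing: `Fc1cc2c(n(cc(c2=O)C(=O)O)C2CC2)c([C:3]#[CH:8])c1N1C[C@H]2[C@H](NCCC2)C1.c1c(OC)ccc([N:4]=[N+:6]=[N-:5])c1>>c1(N2C[C@H]3[C@H](NCCC3)C2)c(F)cc2c(n(cc(c2=O)C(=O)O)C2CC2)c1-[c:3]1[n:5][n:6][n:4]([cH:8]1)-c1ccc(OC)cc1`. The reaction is a cycloaddition of an azide to a terminal alkyne that gives the 1,4-triazole. The alkyne carbon C8 carries a hydrogen, C3 carries the fused ring system, N4 carries the anisyl ring, and N5 is the terminal nitrogen of the azide. C8-N4 and C3-N5 are new bonds in the product.

How high does the barrier lie? The forecaster reasoned that distortion should make up most of it. The azide would have to bend from linearity and the alkyne would have to bend at both carbons, while little orbital stabilisation should appear until the partners are close. The forecaster thought the methoxy group would make the azide slightly more electron-rich. It thought the fused ring system would make the alkyne a slightly better acceptor, and that both effects should help a little. The forecaster judged that shielding of C3 by its neighbours would work against this. It expected the contacts holding the two partners together to be partly lost at the saddle point, and that loss should raise the barrier. The barrier was therefore expected to sit slightly above that of simple unactivated pairs.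

What of the two forming bonds? The forecaster reasoned that C8 would be open to a close approach by N4, despite the aryl group on that nitrogen. It argued that the groups flanking C3 should shield that carbon, so the attack of N5 there should fall behind, even though the terminal nitrogen is small. C8-N4 was expected to be the more advanced bond at the transition state, and C3-N5 should be the longer one.

The source of the energies and coordinates is a neural network potential named OrbMol v2. The potential was built to copy ωB97M-V with def2-TZVPD. Energies and geometries both carry a correction from a small network trained on like steps at the potential's target DFT level. Energies are gas-phase electronic energy, counted from the complex of both partners.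

For the climb to the transition state, the calculation arrives at a barrier that comes to 26.8 kcal/mol. The blind forecast of 23.0 kcal/mol for the barrier lay 3.8 kcal/mol too low. The overall balance of the step is a -62.6 kcal/mol reaction energy between the path's two minima. Just one starting conformer and arrangement of the partners was followed.

The charges and the Wiberg bond orders were taken from GFN2-xTB. What do the bonds of the reactants look like at the transition state? The alkyne and azide bonds show C8-C3 with a bond order of 2.51 in the transition structure, N4-N6 with a bond order of 1.41 and N6-N5 with a bond order of 2.12. The forming bonds show C8-N4 with a bond order of 0.27 and C3-N5 with a bond order of 0.24.

Last comes the geometry. The new bonds of the product show C8-N4 at 1.35 Å at the path's product end and C3-N5 measuring 1.36 Å at the end of the path. The computed saddle point shows a C8-N4 distance of 2.08 Å. The forecast of 2.12 Å for C8-N4 lay 0.04 Å too long. The same structure has C3-N5 at 2.19 Å at the transition state. The guess of 2.24 Å for C3-N5 turned out 0.05 Å too long.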